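The reactant `C=C(C)N[C:7]1(C)[O:3][O:2]1` holds a three-membered ring made of the carbon C7 and the two oxygens O3 and O2. Besides its two ring bonds, C7 carries a methyl group and a nitrogen. That nitrogen bears a hydrogen and is bonded on its other side to the substituted carbon of an isopropenyl group, so an alkene sits next to it.

What has to happen to reach the product `C=C(C)N/[C:7](C)=[O+:3]\[O-:2]`? The ring opens at carbon. C7-O2 breaks. The bond between the two oxygens is drawn unchanged on both sides. C7-O3 rises to a double bond, and the drawing puts a formal positive charge on O3 and a formal negative charge on O2. The methyl group and the nitrogen stay where they were on C7.

How hard should this be? The forecaster reasoned that C7 would take on cationic character as the ring bond stretches. It reasoned that the lone pair of the nitrogen could feed into the growing double bond, and that this would bring down both the transition state and the open product. The opening of the small ring was expected to help as well. The forecaster thought that a real covalent bond still has to be given up, so it expected a barrier of middling height.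

Where on the way would the top lie? The forecaster judged that the amino group should bring ring and open form close in energy, and it therefore expected a central transition state. With one bond breaking and nothing else hidden in the structures, the forecaster expected a single smooth stage.

Two conventions are needed from here on. For the energies, unless something else is named, an energy here is an electronic energy at B3LYP-D3(BJ)/def2-SVP in the gas phase, and a barrier is counted from the minimum at the reactant end of the path. For the bonds, by bond order is meant the Wiberg bond order in the IAO basis, by charge the IAO charge.

The bond to watch is the one between the ring carbon and the departing oxygen. In the calculation, at 22% of the stretch of the path in which the bonds change the electronic energy at B3LYP-D3(BJ)/def2-SVP in the gas phase is 10.2 kcal/mol above the minimum at the reactant end of the path, with C7-O2 at 1.59 Å (bond order 0.71).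

The next thing to look at is the same contact at the far end of the bond changes, where the ring is open. There, at 113% of that stretch the energy is 28.6 kcal/mol, with C7-O2 at 2.14 Å (bond order 0.15).

Where is the top of the path? The computed profile answers that the transition state comes at 113% of the stretch of the path in which the bonds change. On its position, the blind forecast that the transition state would be central does not hold: judged by how far the bond changes have come, the transition state is late.

How many stages does the path have? The forecast that the path would run in one stage holds: the path has a single stage.

How high is the climb? The path itself shows a barrier of 28.6 kcal/mol in electronic energy above the minimum at the reactant end of the path at B3LYP-D3(BJ)/def2-SVP in the gas phase. A single-point energy on the same geometries yields a barrier of 30.1 kcal/mol in electronic energy above the minimum at the reactant end of the path at ωB97M-V/def2-TZVP//B3LYP-D3(BJ)/def2-SVP in the gas phase. As for the height, the blind forecast of 18.0 kcal/mol for the barrier in electronic energy above the minimum at the reactant end of the path at B3LYP-D3(BJ)/def2-SVP in the gas phase lies 10.6 kcal/mol under the calculated value.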